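`FC(F)(F)[C:4]([CH:5]=[C:9]=[O:6])=[O:7].FC(F)(F)[C:1](C(F)(F)F)=[O:10]>>FC(F)(F)[C:4]1=[CH:5][C:9](=[O:6])[O:10][C:1](C(F)(F)F)(C(F)(F)F)[O:7]1`

`c1ccc([C:4]([CH:5]=[C:9]=[O:6])=[O:7])cc1.FC(F)(F)[C:1](C(F)(F)F)=[O:10]>>FC(F)(F)[C:1]1(C(F)(F)F)[O:7][C:4](c2ccccc2)=[CH:5][C:9](=[O:6])[O:10]1`

The two reactions shown share their class: either one, taken from left to right as drawn, is a [4+2] cycloaddition of an alpha-oxoketene with a carbonyl compound to a 1,3-dioxin-4-one.

One group is swapped between the two reactions: C4 bears a trifluoromethyl group in the trifluoromethyl member and a phenyl group in the phenyl member. On the left of each reaction stand two molecules. One is the alpha-oxoketene: C4 is a carbonyl carbon with O7 as its oxygen, it is joined to C5, and C5 is doubly bonded to the ketene carbon C9, which carries O6. The other is the same ketone in both members, with two trifluoromethyl groups on the carbonyl carbon C1 and O10 as its oxygen. On the right of each reaction stands one molecule with a six-membered ring. That ring runs through C4, C5, C9, O10, C1 and O7 and back to C4. The right-hand side has two bonds that the left-hand side lacks: O7-C1 and C9-O10 are new. No link between two atoms is gone. O7-C4 drops to a single bond, C1-O10 drops to a single bond, C5-C9 drops to a single bond, and C4-C5 rises to a double bond. On both sides the changed group sits on C4, itself an atom whose bonds change: on the left it is on the carbonyl carbon, on the right on the ring carbon between O7 and C5.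

A difference of 1.0 kcal/mol or less is too close to call; above that, the lower reaction energy is the more negative or less positive one; both reaction energies are defined alike: the difference between the separate, relaxed molecules of the two sides, with the left-hand side subtracted; the same structures, those optimised at B3LYP-D3(BJ)/def2-SVP, are used at both levels; the reaction energies compared are electronic ones, for the gas phase.

At B3LYP-D3(BJ)/def2-SVP the trifluoromethyl member shows a reaction energy of -32.2 kcal/mol, the phenyl member one of -36.3 kcal/mol; the phenyl member's reaction energy is the lower of the two, by 4.1 kcal/mol.

Taken at ωB97M-V/def2-TZVP, the reaction energy is -29.8 kcal/mol in the trifluoromethyl member's case and -33.2 kcal/mol in the phenyl member's; the phenyl member's reaction energy is the lower of the two, by 3.4 kcal/mol.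

On paper, the phenyl member's reaction forwards and the trifluoromethyl member's backwards add up to an exchange, whose energy is the phenyl member's reaction energy less the trifluoromethyl member's.

The trifluoromethyl member's reaction energy shifts by +2.4 kcal/mol between B3LYP-D3(BJ)/def2-SVP and ωB97M-V/def2-TZVP; the phenyl member's shifts by +3.1 kcal/mol: the difference goes from -4.1 kcal/mol to -3.4 kcal/mol, a change of 0.7 kcal/mol.

From 468 reactions of this class 824 pairs were formed and counted: a pair's difference changes by a median of 0.6 kcal/mol, against 1.3 kcal/mol for a reaction energy alone, both as sizes; in eight pairs out of ten the change is 1.4 kcal/mol or less; ranking is possible at B3LYP-D3(BJ)/def2-SVP for 551 pairs: at ωB97M-V/def2-TZVP the ranking comes out the same in 472, opposite in 1, too close to call in 78; that count includes this pair.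

Looking ahead to the next pair of this class, the difference at ωB97M-V/def2-TZVP can be put equal to the one at B3LYP-D3(BJ)/def2-SVP, a rule that is off by 1.4 kcal/mol or less eight times out of ten; the ranking is kept in 472 of 551 ranked pairs; for a single reaction energy the median shift is 1.3 kcal/mol, two times the difference's 0.6 kcal/mol or more; the 1.4 kcal/mol reflects how the differences scatter, not how accurate either level is.

This pair's own difference changes by 0.7 kcal/mol between the two settings, within the rule's 1.4 kcal/mol; the ranking is the same both times: the phenyl member lies lower at B3LYP-D3(BJ)/def2-SVP and at ωB97M-V/def2-TZVP.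

How often such an estimate holds was counted on some computed cases of the class; for further cases it may hold less often.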